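`CC(C)CC[S:5]C.[CH3:3][Br:1]`

I start with what is drawn. S5 carries a methyl group and a branched chain of five carbons, and the branch point lies at the third carbon out from S5. C3 is the carbon of a methyl group, with three hydrogens and Br1 on it. I write the step down: `CC(C)CC[S:5]C.[CH3:3][Br:1]>>CC(C)CC[S@@+:5](C)[CH3:3].[Br-:1]`. S5-C3 forms and C3-Br1 breaks, so one bond is made and one is lost. The left side has no formal charge. On the right, S5 has a positive formal charge and Br1 stands alone as bromide with a negative one.

The step drawn here, read from left to right, is a bimolecular alkylation of a sulfide by an alkyl halide to a sulfonium salt.

Before any number, I set out what a forecaster reasoned from the structures alone. The forecaster reasoned that the sulfur lone pair would attack C3 from the back side. It thought that both alkyl groups would leave that lone pair open and make sulfur somewhat more nucleophilic. It reasoned that soft sulfur and soft carbon would pair well with a good leaving group and keep the barrier moderate. It expected the climb to be ordinary for a substitution that creates charge. The forecaster thought that the polar continuum would stabilise both ions. It expected the step to end somewhat downhill. It reasoned that a continuum would treat a lone bromide less well than a contact ion pair.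

Now I fix what I count. Barriers are counted from the separated molecules; unless something else is named they are given in electronic energy, in a conductor-like polarizable continuum model of acetonitrile, at ωB97M-V/def2-TZVP//B3LYP-D3(BJ)/ma-def2-SVP (with p functions on hydrogen); the geometries were optimised in that medium too. The calculation finds a barrier of 16.2 kcal/mol in electronic energy above the separated molecules at ωB97M-V/def2-TZVP//B3LYP-D3(BJ)/ma-def2-SVP (with p functions on hydrogen) in a conductor-like polarizable continuum model of acetonitrile. The blind forecast of 22.0 kcal/mol for the barrier in electronic energy above the separated molecules at ωB97M-V/def2-TZVP//B3LYP-D3(BJ)/ma-def2-SVP (with p functions on hydrogen) in a conductor-like polarizable continuum model of acetonitrile came out 5.8 kcal/mol too high.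

I go through the kinds of energy one at a time, starting from that bare electronic energy. Zero-point energy is the vibrational energy that a molecule keeps even at absolute zero. I put that term in and read a barrier of 16.5 kcal/mol in electronic energy with zero-point energy above the separated molecules at ωB97M-V/def2-TZVP//B3LYP-D3(BJ)/ma-def2-SVP (with p functions on hydrogen) in a conductor-like polarizable continuum model of acetonitrile. Next comes a barrier of 16.8 kcal/mol in enthalpy above the separated molecules at ωB97M-V/def2-TZVP//B3LYP-D3(BJ)/ma-def2-SVP (with p functions on hydrogen) in a conductor-like polarizable continuum model of acetonitrile.

Free energy is the next kind. I take the harmonic treatment and get a barrier of 25.6 kcal/mol in free energy (harmonic, 1 atm) above the separated molecules at ωB97M-V/def2-TZVP//B3LYP-D3(BJ)/ma-def2-SVP (with p functions on hydrogen) in a conductor-like polarizable continuum model of acetonitrile. The low modes are the next thing I change. Treated after Grimme, they leave me with a barrier of 26.8 kcal/mol in free energy (low modes after Grimme, 1 atm) above the separated molecules at ωB97M-V/def2-TZVP//B3LYP-D3(BJ)/ma-def2-SVP (with p functions on hydrogen) in a conductor-like polarizable continuum model of acetonitrile. The standard state remains. I return to the harmonic treatment and note a barrier of 23.7 kcal/mol in free energy (harmonic, 1 M) above the separated molecules at ωB97M-V/def2-TZVP//B3LYP-D3(BJ)/ma-def2-SVP (with p functions on hydrogen) in a conductor-like polarizable continuum model of acetonitrile. With the Grimme low modes, the same change brings a barrier of 24.9 kcal/mol in free energy (low modes after Grimme, 1 M) above the separated molecules at ωB97M-V/def2-TZVP//B3LYP-D3(BJ)/ma-def2-SVP (with p functions on hydrogen) in a conductor-like polarizable continuum model of acetonitrile.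

Now I keep the geometries and change only the method. With the saddle point and the minima on both sides kept as optimised at B3LYP-D3(BJ)/ma-def2-SVP (with p functions on hydrogen), the barrier in electronic energy above the separated molecules in a conductor-like polarizable continuum model of acetonitrile comes to 10.2 kcal/mol at B3LYP-D3(BJ)/ma-def2-SVP (with p functions on hydrogen), 9.9 kcal/mol at B3LYP-D3(BJ)/def2-TZVP, 12.3 kcal/mol at PBE0-D3(BJ)/def2-TZVP, 16.4 kcal/mol at ωB97X-D/def2-TZVP and 16.2 kcal/mol at ωB97M-V/def2-TZVP.

Where does the step lead? I note a reaction energy in electronic energy between the minima at the two ends of the path at B3LYP-D3(BJ)/ma-def2-SVP (with p functions on hydrogen) in a conductor-like polarizable continuum model of acetonitrile that comes to -14.1 kcal/mol. I take a reaction energy in electronic energy between the minima at the two ends of the path at ωB97M-V/def2-TZVP//B3LYP-D3(BJ)/ma-def2-SVP (with p functions on hydrogen) in a conductor-like polarizable continuum model of acetonitrile that comes to -14.4 kcal/mol. I record a reaction energy in electronic energy between the separate, relaxed molecules of the two sides at ωB97M-V/def2-TZVP//B3LYP-D3(BJ)/ma-def2-SVP (with p functions on hydrogen) in a conductor-like polarizable continuum model of acetonitrile that comes to -9.8 kcal/mol. The blind forecast of -8.0 kcal/mol for the reaction energy in electronic energy between the separate, relaxed molecules of the two sides at ωB97M-V/def2-TZVP//B3LYP-D3(BJ)/ma-def2-SVP (with p functions on hydrogen) in a conductor-like polarizable continuum model of acetonitrile came out 1.8 kcal/mol too high, which counts as a hit.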